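`CO[C:5](=[CH2:4])[CH2:8][O:1][C:2]#[N:7]>>CO[C:5]([CH2:4][N:7]=[C:2]=[O:1])=[CH2:8]`

`C[Si](C)(C)[C:5](=[CH2:4])[CH2:8][O:1][C:2]#[N:7]>>C[Si](C)(C)[C:5]([CH2:4][N:7]=[C:2]=[O:1])=[CH2:8]`

The two reactions drawn here belong to one class: read from left to right, each is a [3,3]-sigmatropic rearrangement of an allylic cyanate or thiocyanate to an isocyanate or isothiocyanate.

One group separates the two reactions: the methoxy member carries a methoxy group on C5, and the trimethylsilyl member carries a trimethylsilyl group on that same atom. Each reactant is built on three carbons: C5 is doubly bonded to the methylene carbon C4 and singly bonded to the methylene carbon C8. C8 bears the cyanate group, in which O1 is bonded to C2 and C2 is triply bonded to N7. In both members the bond N7-C4 forms and the bond O1-C8 breaks. The reacting atoms O1, C2, N7, C4, C5 and C8 form a ring of six atoms at the transition state. As drawn, C5-C4 drops to a single bond, C8-C5 rises to a double bond, C2-O1 rises to a double bond, and N7-C2 drops to a double bond. The varied group stands on C5, a ring atom that is next to both C4 and C8, the two carbons whose bonds form or break. Each product is an isocyanate: N7 is bonded to C4, and C8 is now a terminal methylene carbon on C5.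

The energies in both media rest on the geometries optimised in the gas phase; all barriers here are electronic energies from one level, B3LYP-D3(BJ)/def2-SVP; both members' barriers are counted from the reactant at its lowest located minimum; which barrier is the lower is said only for gaps over 1.0 kcal/mol. In the gas phase one finds a barrier of 19.0 kcal/mol for the methoxy member and of 15.2 kcal/mol for the trimethylsilyl member; the trimethylsilyl member's is the lower by 3.8 kcal/mol. In a conductor-like polarizable continuum model of toluene, the methoxy member has a barrier of 18.5 kcal/mol and the trimethylsilyl member one of 14.6 kcal/mol; between the two lies a gap of 3.9 kcal/mol, the trimethylsilyl member being the lower. The change from the gas phase to the conductor-like model of toluene moves the methoxy member's barrier by -0.5 kcal/mol and the trimethylsilyl member's by -0.6 kcal/mol; the trimethylsilyl member's barrier less the methoxy member's makes a gap of -3.8 kcal/mol before the change and of -3.9 kcal/mol after, a move of 0.1 kcal/mol. Taking the counted pairs of the class together, 212 pairs of 155 reactions, 0.6 kcal/mol is the median size of a barrier's move and 0.4 kcal/mol that of a gap's; eight of ten gaps move by 1.0 kcal/mol or less; of the 144 pairs with a called gap in the gas phase the order is the same in the conductor-like model of toluene for 140, the other way round for none and too close to call for 4; this pair is among those counted. Turning to a further pair of the class, the estimate of the gap in the conductor-like model of toluene is the gap in the gas phase, to within 1.0 kcal/mol in eight cases of ten; the barriers themselves move somewhat further: 0.6 kcal/mol in the median against 0.4 kcal/mol, less than twice as far; what is counted is what the change of medium does to a pair's gap, not the error of the continuum model. Worked on this pair: a move of 0.1 kcal/mol, within the allowance of 1.0 kcal/mol; the pair's order holds: the trimethylsilyl member has the lower barrier in the gas phase and in the conductor-like model of toluene.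

How often such an estimate holds was counted on some computed cases of the class; for further cases it may hold less often.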